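Which number do you mean when you say "the barrier" of this step?

Start with the drawing, because the same saddle point carries several numbers: `COC(=O)[C:4]#[N+:7][S-:6].C1CC[C:9](=[O:3])C1>>COC(=O)[C:4]1=[N:7][S:6][O:3][C:9]12CCCC2`. The ester group sits on C4, which is joined to N7 by a triple bond. N7 carries the formal positive charge, and S6, at the end of the chain, carries the formal negative one. C9 is the carbonyl carbon of the cyclic ketone, and O3 is its oxygen. Two bonds form: C4-C9 and S6-O3. C9-O3 drops to a single bond, and C4-N7, drawn triple on the left, stands double on the right. The product has a new ring through C4, N7, S6, O3 and C9.

As drawn, from left to right, this step is a 1,3-dipolar cycloaddition of a nitrile sulfide to a carbonyl group. This way round is one of two ways in which these two partners could add; calculation alone does not settle which way such partners take in an experiment.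

How high is the saddle point between these two sides? How much does its height depend on the kind of energy, and on where the count starts?

To have one convention to begin with, unless the sentence names something else, read every energy as electronic energy at ωB97M-V/def2-TZVP on geometries from B3LYP-D3(BJ)/def2-SVP in the gas phase and every barrier as measured from the separated molecules. The step then has a barrier that comes to 21.6 kcal/mol above the separated molecules, in electronic energy at ωB97M-V/def2-TZVP//B3LYP-D3(BJ)/def2-SVP in the gas phase.

Now go through the kinds of energy in turn. Zero-point energy comes first, with a barrier that comes to 22.7 kcal/mol above the separated molecules, in electronic energy with zero-point energy at ωB97M-V/def2-TZVP//B3LYP-D3(BJ)/def2-SVP in the gas phase. The enthalpy of activation is the difference in heat content between the transition state and the starting molecules at constant pressure. For this step the calculation has a barrier that comes to 22.1 kcal/mol above the separated molecules, in enthalpy at ωB97M-V/def2-TZVP//B3LYP-D3(BJ)/def2-SVP in the gas phase. Free energy comes next, with a barrier that comes to 35.6 kcal/mol above the separated molecules, in free energy (harmonic, 1 atm) at ωB97M-V/def2-TZVP//B3LYP-D3(BJ)/def2-SVP in the gas phase. At B3LYP-D3(BJ)/def2-SVP in the gas phase, free energy (harmonic, 1 atm) in place of electronic energy raises the barrier, counted from the separated molecules, by 14.0 kcal/mol. A second treatment of the low modes leads to a barrier that comes to 36.1 kcal/mol above the separated molecules, in free energy (low modes after Grimme, 1 atm) at ωB97M-V/def2-TZVP//B3LYP-D3(BJ)/def2-SVP in the gas phase. Changing the standard state leads to a barrier that comes to 33.7 kcal/mol above the separated molecules, in free energy (harmonic, 1 M) at ωB97M-V/def2-TZVP//B3LYP-D3(BJ)/def2-SVP in the gas phase. Changing both leads to a barrier that comes to 34.2 kcal/mol above the separated molecules, in free energy (low modes after Grimme, 1 M) at ωB97M-V/def2-TZVP//B3LYP-D3(BJ)/def2-SVP in the gas phase.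

So far every count began at the separated molecules. Where else can it begin? The two partners also form a complex, a minimum at the reactant end of the path. From that minimum the step has a barrier that comes to 29.2 kcal/mol above the complex of the two partners, in electronic energy at ωB97M-V/def2-TZVP//B3LYP-D3(BJ)/def2-SVP in the gas phase. The free-energy count from the same minimum shows a barrier that comes to 32.3 kcal/mol above the complex of the two partners, in free energy (harmonic, 1 atm) at ωB97M-V/def2-TZVP//B3LYP-D3(BJ)/def2-SVP in the gas phase. Counted from the complex of the two partners the barrier in electronic energy at B3LYP-D3(BJ)/def2-SVP in the gas phase is 10.3 kcal/mol higher than counted from the separated molecules. Keep basis-set superposition in mind: with a double-zeta basis, partners that sit close use each other's basis functions, so the complex and the saddle point both come out a few kcal/mol too low relative to the separated molecules.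

Where does the step lead? The step has a -7.6 kcal/mol reaction energy between the minima at the two ends of the path, in electronic energy at B3LYP-D3(BJ)/def2-SVP in the gas phase. The path shows a -22.4 kcal/mol reaction energy between the minima at the two ends of the path, in electronic energy at ωB97M-V/def2-TZVP//B3LYP-D3(BJ)/def2-SVP in the gas phase.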